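The first molecule, `CS[c:3]1o[cH:6][cH:4][cH:2]1`, is a five-membered ring with one oxygen atom. C3 stands next to that oxygen and bears a methylthio group. C6, on the other side of the oxygen, bears a hydrogen, and C2 and C4 lie between them. The second molecule, `C=CC(=O)[CH:1]=[CH2:8]`, is a ketone with a vinyl group on either side of its carbonyl carbon. C1 is bonded to that carbonyl carbon, and C8 is the methylene end of the same vinyl group. The other vinyl group carries no labels and stands unchanged in the product.

Which bonds must change to reach `C=CC(=O)[C@H:1]1[C@@:3]2(SC)O[C@H:6]([CH:4]=[CH:2]2)[CH2:8]1`? C3-C1 forms and C6-C8 forms. C3-C2 drops to a single bond, C4-C6 drops to a single bond, and C1-C8 drops to a single bond. C2-C4 rises to a double bond. The oxygen now bridges C3 and C6, so the product is bicyclic, and C3 holds the sulfur, the oxygen, C1 and C2.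

What shape does the saddle point have? The reacting atoms form a ring of six atoms there, and the approach is exo, with the enone s-cis. This saddle point and the minima on both sides were optimised at B3LYP-D3(BJ)/def2-SVP in the gas phase. Every other level named below is a single point on those geometries.

How high is the barrier, and how far does the answer depend on the level that evaluates it? A convention is needed before any energy: energies are given in electronic energy at B3LYP-D3(BJ)/def2-SVP in the gas phase, unless something else is named, and a barrier is counted from the separated molecules.

What does leaving the geometry's own level do to the number? To begin, set against B3LYP-D3(BJ)/def2-SVP, B3LYP/6-31G(d)//B3LYP-D3(BJ)/def2-SVP raises the barrier, counted from the separated molecules, by 11.7 kcal/mol, both in electronic energy in the gas phase.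

Next come the two levels that share a name and differ in basis set. For the one with the basis set of the optimisation, set against B3LYP-D3(BJ)/def2-SVP, ωB97X-D/def2-SVP//B3LYP-D3(BJ)/def2-SVP raises the barrier, counted from the separated molecules, by 4.9 kcal/mol, both in electronic energy in the gas phase. For its partner, set against B3LYP-D3(BJ)/def2-SVP, ωB97X-D/6-311+G(d,p)//B3LYP-D3(BJ)/def2-SVP raises the barrier, counted from the separated molecules, by 6.6 kcal/mol, both in electronic energy in the gas phase.

One level remains. Here, set against B3LYP-D3(BJ)/def2-SVP, ωB97M-V/def2-TZVP//B3LYP-D3(BJ)/def2-SVP raises the barrier, counted from the separated molecules, by 7.6 kcal/mol, both in electronic energy in the gas phase.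

Which barriers stand behind these shifts? The optimisation itself yields a barrier in electronic energy above the separated molecules at B3LYP-D3(BJ)/def2-SVP in the gas phase that comes to 7.8 kcal/mol. In the same order as above, the single points begin with a barrier in electronic energy above the separated molecules at B3LYP/6-31G(d)//B3LYP-D3(BJ)/def2-SVP in the gas phase that comes to 19.5 kcal/mol. Then comes a barrier in electronic energy above the separated molecules at ωB97X-D/def2-SVP//B3LYP-D3(BJ)/def2-SVP in the gas phase that comes to 12.7 kcal/mol. Its partner has a barrier in electronic energy above the separated molecules at ωB97X-D/6-311+G(d,p)//B3LYP-D3(BJ)/def2-SVP in the gas phase that comes to 14.4 kcal/mol. The remaining single point shows a barrier in electronic energy above the separated molecules at ωB97M-V/def2-TZVP//B3LYP-D3(BJ)/def2-SVP in the gas phase that comes to 15.4 kcal/mol.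

What of the energy of the bicyclic product against the two separate molecules? The calculation finds a reaction energy of -11.1 kcal/mol in electronic energy between the separate, relaxed molecules of the two sides at B3LYP-D3(BJ)/def2-SVP in the gas phase. The single points start with a reaction energy of -1.6 kcal/mol in electronic energy between the separate, relaxed molecules of the two sides at B3LYP/6-31G(d)//B3LYP-D3(BJ)/def2-SVP in the gas phase. After it stands a reaction energy of -16.2 kcal/mol in electronic energy between the separate, relaxed molecules of the two sides at ωB97X-D/def2-SVP//B3LYP-D3(BJ)/def2-SVP in the gas phase. Its partner has a reaction energy of -14.1 kcal/mol in electronic energy between the separate, relaxed molecules of the two sides at ωB97X-D/6-311+G(d,p)//B3LYP-D3(BJ)/def2-SVP in the gas phase. The series closes with a reaction energy of -14.8 kcal/mol in electronic energy between the separate, relaxed molecules of the two sides at ωB97M-V/def2-TZVP//B3LYP-D3(BJ)/def2-SVP in the gas phase.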